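The bonds to be made and broken are read off the drawn reaction, `COC(OC)[C:5](/[CH:1]=[CH:6]\[CH:7]=[CH2:4])=[C:9]=O>>COC(OC)[C:5]1=[CH:1][CH:6]=[CH:7][CH2:4][C:9]1=O`. As drawn, from left to right, this step is a six-electron ring closure of a dienylketene to a cyclohexa-2,4-dienone. One bond has to be made, C9-C4, and five others change between double and single, which leaves every atom of the chain bonded to its old neighbours. The reactant `[CH2:4]=[CH:7]/[CH:6]=[CH:1]\[C:5](=[C:9]=O)C(OC)OC` is an open chain of six carbon atoms. It begins at the methylene end C4, which is doubly bonded to C7. C7 is singly bonded to C6, C6 is doubly bonded to C1, and C1 is singly bonded to C5. Across the double bond between C1 and C6, the atoms C5 and C7 stand cis as drawn. C5 is doubly bonded to C9, and C9 carries a doubly bonded oxygen atom, which completes the ketene unit at this end of the chain. C1, C6 and C7 each bear one hydrogen atom, and C4 bears two. C5 bears the dimethoxymethyl group, a carbon with one hydrogen atom and two methoxy groups, and none of that group's bonds is among those that change. The two chain ends are joined as C9-C4 forms. C7-C4 drops to a single bond, C6-C7 rises to a double bond, C1-C6 drops to a single bond, C5-C1 rises to a double bond, and C9-C5 drops to a single bond. New in the product `COC(OC)[C:5]1=[CH:1][CH:6]=[CH:7][CH2:4][C:9]1=O` is a six-membered carbocycle: C9 is now a ring ketone carbon, C4 is a ring methylene between C7 and C9, and C5 is a ring alkene carbon that bears the dimethoxymethyl group. The geometries come from B3LYP-D3(BJ)/def2-SVP; the barriers, electronic energies in the gas phase, count from the reactant at its lowest located minimum. 13.2 kcal/mol at M06-2X/def2-TZVP, 12.9 kcal/mol at ωB97M-V/def2-TZVP: this step's barrier moves by -0.3 kcal/mol between the two. That move has a median of -0.7 kcal/mol in its class (63 steps computed alike) and runs from -1.1 kcal/mol to -0.5 kcal/mol in eight of ten: this step lies over the upper end of that span. For a next step of this class computed alike: add the class's median to the barrier at M06-2X/def2-TZVP and allow for 0.4 kcal/mol: so near the sum came to the barrier at ωB97M-V/def2-TZVP in eight of ten or more of these steps. For this step too the sum came within the allowance: 12.5 kcal/mol, 0.4 kcal/mol from its barrier at ωB97M-V/def2-TZVP.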